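I write down `N[CH:4]1[C:10](=O)[O:5][CH2:7]1>>N[CH:4]=[C:10]=O.[O:5]=[CH2:7]` and call it the first reaction. Next to it I write `C[C:11](C)=[CH:6]C[C:12]#[C:3]N>>C[C:11]1(C)[C:3](N)=[C:12]2C[CH:6]21` and call it the second reaction. Do the barriers of these reactions keep their order and their distance from each other on the way from electronic energy to free energy?

I park the question and read the structures. I begin with the first reaction. The reactant is `N[CH:4]1[C:10](=O)[O:5][CH2:7]1`. It is a ring of four atoms. I walk round it: C4, C10, O5, C7, and back to C4. C10 carries a carbonyl oxygen outside the ring and is bonded to the ring oxygen O5. This is a cyclic ester, a lactone. C4 carries an amino group and one hydrogen. C7 is a methylene group, bonded to O5 and to C4.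

Now the changes. C4-C7 breaks. C10-O5 breaks. The two bonds share no atom, and cutting both splits the ring into two fragments. The other ring bonds remain. C4-C10 rises to a double bond. C7-O5 rises to a double bond. One fragment is `N[CH:4]=[C:10]=O`, a ketene with the amino group on C4. The other is `[O:5]=[CH2:7]`, formaldehyde. What is new at the end: a carbon-carbon double bond cumulated with the carbonyl group, and a second carbonyl group. What is gone: the ring. No bond forms here.

I turn to the second reaction. The reactant is `C[C:11](C)=[CH:6]C[C:12]#[C:3]N`. It is an open chain. At one end stands an alkene, C11 and C6. C11 carries two methyl groups. C6 carries one hydrogen and is bonded to a methylene group. That methylene group is bonded to C12. C12 and C3 share a triple bond. C3 carries an amino group. An alkene and an alkyne, then, with one methylene group between them.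

C11-C3 forms. C6-C12 forms. C11-C6 drops to a single bond. C3-C12 drops from a triple bond to a double bond. The product is `C[C:11]1(C)[C:3](N)=[C:12]2C[CH:6]21`. I count its rings. One ring has four atoms: C11, C3, C12, C6. The other has three atoms: C6, C12 and the methylene carbon. C6-C12, the new bond, belongs to both rings. What is new: two rings and two carbon-carbon single bonds. What is gone: the triple bond and the alkene. No bond breaks here.

Now I set the drawings side by side. Alike: each reactant bears an amino group on a labelled carbon. Each reaction has four labelled atoms. In each the reacting atoms form a ring of four atoms at the transition state. In each, four bonds change. Unlike: the first reaction opens a ring of four atoms, the second reaction closes one. The first reaction has two breaking bonds and none that forms; the second reaction has two forming bonds and none that breaks. The first reaction has two oxygen atoms, one of them among the labelled atoms; the second reaction has none, and its labelled atoms are all carbon. The second reaction carries two methyl groups; the first reaction has none. The drawings differ in much else too.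

What do I get when I count molecules and look for hydrogen among the reacting atoms? In the calculation, the first reaction's one reactant molecule ends as two molecules, the second reaction's stays one; in neither is a hydrogen among the atoms whose bonds form or break.

Now I need energies, and a convention for them. Each barrier is counted from the minimum at the reactant end of the path; all stand at ωB97M-V/def2-TZVP on geometries from B3LYP-D3(BJ)/def2-SVP in the gas phase. The frequencies at B3LYP-D3(BJ)/def2-SVP give the zero-point and thermal terms; the temperature is 298.15 K. The first reaction's barrier in kcal/mol: electronic energy 57.9; with zero-point energy 53.9; enthalpy 54.7; free energy (harmonic, 1 atm) 53.0; free energy (low modes after Grimme, 1 M) 53.0. From electronic energy to free energy, the second reaction's barrier in kcal/mol reads 56.3, 55.5 (zero-point energy added), 54.5 (enthalpy), 58.2 (free energy, harmonic, 1 atm), 57.2 (free energy, low modes after Grimme, 1 M).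

I go step by step. What does zero-point energy do to each barrier? The calculation finds that zero-point energy shifts the first reaction's barrier by -4.0 kcal/mol and the second reaction's by -0.8 kcal/mol; 3.2 kcal/mol lies between the two steps, and the lower one is the first reaction's. Next step, enthalpy to free energy: from enthalpy to free energy (harmonic, 1 atm) the second reaction's barrier shifts by +3.7 kcal/mol and the first reaction's by -1.7 kcal/mol; 5.4 kcal/mol lies between the two steps, and the higher one is the second reaction's. How do the zero-point steps sit among other computed reactions of their own kind? -4.0 kcal/mol is the first reaction's zero-point step; the 1,588 computed reactions in which one molecule ends as more have a median of -4.2 kcal/mol, with the first tenth at -6.1 kcal/mol and the last at -2.3 kcal/mol: it lies between the two tenths. -0.8 kcal/mol is the second reaction's zero-point step; the 5,363 computed reactions in which one molecule stays one have a median of -2.2 kcal/mol, with the first tenth at -3.9 kcal/mol and the last at -0.9 kcal/mol: it lies above the last. One step is left, the standard state. Moving the standard state from 1 atm to 1 M leaves both free-energy barriers as they are: in each reaction one species goes in and one saddle point comes out. Now back to my opening question. On the order, in electronic energy the first reaction's barrier is the higher by 1.6 kcal/mol; in free energy (low modes after Grimme, 1 M) the second reaction's is, by 4.2 kcal/mol: the order has turned round. And how common is this among such pairs? Here, as in 66 of 100 pairs of this kind, the reaction whose molecule ends as more has the lower zero-point step.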